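`C[C@H:4]1[CH:2]=[C:1](C(=O)C(F)(F)F)[CH2:9][S:3]1(=O)=O>>C/[CH:4]=[CH:2]/[C:1](C(=O)C(F)(F)F)=[CH2:9].O=[S:3]=O` and `C[Si](C)(C)O[C:1]1=[CH:2][C@@H:4](C)[S:3](=O)(=O)[CH2:9]1>>C[Si](C)(C)O[C:1](/[CH:2]=[CH:4]/C)=[CH2:9].O=[S:3]=O`.

The two reactions shown share their class: either one, taken from left to right as drawn, is a cheletropic loss of sulfur dioxide from a 3-sulfolene to a diene.

The group on C1 is the change between the two structures: the trifluoroacetyl member carries a trifluoroacetyl group there, bonded through its carbonyl carbon, and the trimethylsiloxy member carries a trimethylsiloxy group, bonded through its oxygen. The left-hand side of each reaction is one molecule, a five-membered ring of S3, C4, C2, C1 and C9, with two oxygens on S3, a methyl group on C4 and a double bond at C2-C1. The right-hand side of each is two molecules: sulfur dioxide, which holds S3, and an open-chain diene whose carbon chain runs C9, C1, C2, C4. In both members C4-S3 and C9-S3 break, and the ring is gone with them. C4-C2 rises to a double bond, C1-C9 rises to a double bond, and C2-C1 drops to a single bond. The changed group stands on C1 on each side. C1 is itself an atom whose bonds change, at C1-C9 and C2-C1, and it is next to C9, an atom that loses its bond to S3.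

Structures are not part of the comparison: reactants and products are those optimised at B3LYP-D3(BJ)/def2-SVP for both levels; lower means more negative or less positive, and a lower member is named only where the two differ by more than 1.0 kcal/mol; only the level changes; the reaction energies stay electronic and in the gas phase; one definition serves both members: right-hand side less left-hand side, taken between the separate, relaxed molecules of the two sides.

For the reaction energy at M06-2X/def2-TZVP the calculation returns 17.9 kcal/mol for the trifluoroacetyl member and 15.7 kcal/mol for the trimethylsiloxy member: the trimethylsiloxy member is lower in reaction energy by 2.2 kcal/mol.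

At ωB97M-V/def2-TZVP the trifluoroacetyl member shows a reaction energy of 18.8 kcal/mol, the trimethylsiloxy member one of 16.6 kcal/mol; the trimethylsiloxy member's reaction energy is the lower of the two, by 2.2 kcal/mol.

The difference, the trimethylsiloxy member's reaction energy less the trifluoroacetyl member's, is itself a reaction energy: that of a formal exchange, the trimethylsiloxy member's reaction run forwards and the trifluoroacetyl member's run backwards.

Putting ωB97M-V/def2-TZVP in place of M06-2X/def2-TZVP shifts the trifluoroacetyl member's reaction energy by +0.9 kcal/mol and the trimethylsiloxy member's by +0.9 kcal/mol; the difference is -2.2 kcal/mol both times: unchanged to the tenth.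

For this class the count runs over 438 pairs, which draw on 294 reactions: one reaction energy shifts by 0.9 kcal/mol and a pair's difference by 0.2 kcal/mol (median sizes); in eight pairs out of ten the difference changes by 0.5 kcal/mol at most; a lower member is named at M06-2X/def2-TZVP in 333 pairs; at ωB97M-V/def2-TZVP that member stays lower in 314, gives way in none, and the call is too close in 19; the pairs counted for the class include this pair.

Looking ahead to the next pair of this class, estimate the difference at ωB97M-V/def2-TZVP by the one at M06-2X/def2-TZVP; eight times out of ten the two lie within 0.5 kcal/mol; in 314 of the 333 ranked pairs the lower member stays the same; for a single reaction energy the median shift is 0.9 kcal/mol: at least twice a difference's 0.2 kcal/mol; agreement between the two settings is counted; the accuracy of either level is a separate matter.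

The rule holds exactly here: the difference is the same to the tenth at both settings; the ranking is the same both times: the trimethylsiloxy member lies lower at M06-2X/def2-TZVP and at ωB97M-V/def2-TZVP.

How often such an estimate holds was counted on some computed cases of the class; for further cases it may hold less often.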